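How high is the barrier of this step, when one saddle point seems to carry several different numbers?

Let us take it slowly and start from the step as drawn: `COC[CH2:8][CH2:4][S@:7](C)=[O:3]>>COC[CH:8]=[CH2:4].C[S:7][OH:3]`. S7 carries a methyl group and the oxygen O3, and it is bonded to the methylene carbon C4. Beside C4 stands C8, which bears the hydrogen H8 and a methoxymethyl group. Reading across the arrow, H8-O3 forms, while H8-C8 and C4-S7 break. C8-C4 rises to a double bond, and the right side shows a terminal alkene and a small molecule in which O3 now carries the former H8.

As drawn, from left to right, this step is a sulfoxide syn elimination.

Before any number, think about what the structures alone suggest. The forecaster reasoned that the methoxymethyl group on C8 would have no strong activating effect on H8. It reasoned that the ether oxygen was too remote to lower the barrier much. From these structures one would expect a barrier with no special help from any substituent. The forecaster reasoned that the new oxygen-hydrogen bond would be strong. It thought that the sulfur-oxygen bond would pay for losing its partial double-bond character. The forecaster concluded that the products should lie above the reactant in electronic energy.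

Now we need a convention, and here it is: unless something else is named, an energy here is an electronic energy at ωB97M-V/def2-TZVP on geometries from B3LYP-D3(BJ)/def2-SVP in the gas phase, and a barrier is counted from the reactant at its lowest located minimum. The step then faces a 38.0 kcal/mol barrier in electronic energy above the reactant at its lowest located minimum at ωB97M-V/def2-TZVP//B3LYP-D3(BJ)/def2-SVP in the gas phase. The blind forecast of 29.0 kcal/mol for the barrier in electronic energy above the reactant at its lowest located minimum at ωB97M-V/def2-TZVP//B3LYP-D3(BJ)/def2-SVP in the gas phase lies 9.0 kcal/mol under the calculated value.

Now walk along the kinds of energy, one at a time. Adding the vibrational ground state brings us to a 34.1 kcal/mol barrier in electronic energy with zero-point energy above the reactant at its lowest located minimum at ωB97M-V/def2-TZVP//B3LYP-D3(BJ)/def2-SVP in the gas phase. The next rung is a 33.9 kcal/mol barrier in enthalpy above the reactant at its lowest located minimum at ωB97M-V/def2-TZVP//B3LYP-D3(BJ)/def2-SVP in the gas phase.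

The free energy of activation is the difference in free energy between the saddle point and the reactant, with thermal and entropic terms included. The harmonic treatment yields a 34.7 kcal/mol barrier in free energy (harmonic, 1 atm) above the reactant at its lowest located minimum at ωB97M-V/def2-TZVP//B3LYP-D3(BJ)/def2-SVP in the gas phase. Treating the low modes separately yields a 34.2 kcal/mol barrier in free energy (low modes after Grimme, 1 atm) above the reactant at its lowest located minimum at ωB97M-V/def2-TZVP//B3LYP-D3(BJ)/def2-SVP in the gas phase. The molar standard state goes with a 34.7 kcal/mol barrier in free energy (harmonic, 1 M) above the reactant at its lowest located minimum at ωB97M-V/def2-TZVP//B3LYP-D3(BJ)/def2-SVP in the gas phase. With the low modes treated as well, it goes with a 34.2 kcal/mol barrier in free energy (low modes after Grimme, 1 M) above the reactant at its lowest located minimum at ωB97M-V/def2-TZVP//B3LYP-D3(BJ)/def2-SVP in the gas phase.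

The starting point of the count is a choice too, and you should always ask for it. The path itself begins at a minimum of its own. That zero carries a 32.6 kcal/mol barrier in electronic energy above the minimum at the reactant end of the path at ωB97M-V/def2-TZVP//B3LYP-D3(BJ)/def2-SVP in the gas phase.

Where does the step lead? The path shows a reaction energy of 10.7 kcal/mol in electronic energy between the minima at the two ends of the path at ωB97M-V/def2-TZVP//B3LYP-D3(BJ)/def2-SVP in the gas phase. The same path has a reaction energy of 1.6 kcal/mol in electronic energy between the minima at the two ends of the path at B3LYP-D3(BJ)/def2-SVP in the gas phase. The step has a reaction energy of 21.0 kcal/mol in electronic energy between the separate, relaxed molecules of the two sides at ωB97M-V/def2-TZVP//B3LYP-D3(BJ)/def2-SVP in the gas phase. The blind forecast of 6.0 kcal/mol for the reaction energy in electronic energy between the separate, relaxed molecules of the two sides at ωB97M-V/def2-TZVP//B3LYP-D3(BJ)/def2-SVP in the gas phase lies 15.0 kcal/mol under the calculated value.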